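Which groups sit on or next to the reacting atoms of `Fc1ccc([C:9]2=[C:2](C(F)(F)F)[CH2:6][C:8](=[O:5])[CH2:7]2)cc1>>[O+:5]#[C-:8].Fc1ccc([C:9](=[CH2:7])[C:2](C(F)(F)F)=[CH2:6])cc1`? The ketone carbon C8, double-bonded to O5, has a methylene group on each side, C6 and C7. C7 is attached to C9, which bears a para-fluorophenyl group. C6 is attached to C2, which bears a trifluoromethyl group.

The step drawn here, read from left to right, is a cheletropic loss of carbon monoxide from a cyclic ketone to a diene.

What is the starting molecule? The ketone `[O:5]=[C:8]1[CH2:7][C:9](c2ccc(F)cc2)=[C:2](C(F)(F)F)[CH2:6]1` is a five-membered ring of carbon atoms, running C8, C6, C2, C9, C7 and closing at C8. C9 and C2 share the ring's double bond, and each carries one substituent and no hydrogen. C6 and C7 carry two hydrogens each.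

Which bonds are lost? Two bonds break, C7-C8 and C6-C8, the two ring bonds at the ketone carbon. They differ as drawn: C7-C8 has C9 with its para-fluorophenyl group beside it, and C6-C8 has C2 with its trifluoromethyl group.

What becomes of C8 and O5? They separate from the ring as carbon monoxide, `[C-:8]#[O+:5]`. C8-O5 rises to a triple bond, and the structure is drawn with a formal negative charge on C8 and a formal positive charge on O5.

What becomes of the other four ring atoms? They stay joined as the chain C7, C9, C2, C6. C7-C9 rises to a double bond, C2-C6 rises to a double bond, and C9-C2 drops to a single bond. No bond of the para-fluorophenyl group or the trifluoromethyl group changes.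

What is new in the product? In the diene `[CH2:7]=[C:9]([C:2](=[CH2:6])C(F)(F)F)c1ccc(F)cc1` the five-membered ring is gone, and two methylene ends stand in its place, C7 on C9 and C6 on C2.

Counted from the reactant at its lowest located minimum; in this class one molecule passes through the saddle point; all at B3LYP-D3(BJ)/def2-SVP, geometries and harmonic frequencies too, as an ideal gas at 298.15 K and 1 atm.

The Gibbs free energy of activation is the electronic barrier plus the changes in zero-point energy and thermal enthalpy, plus the entropy term, which is minus the temperature times the change in entropy.

A correction of -2.9 kcal/mol leads from 55.6 kcal/mol in electronic energy to 52.7 kcal/mol in free energy.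

One molecule keeps its translation and nearly all its rotation: the entropy term alone comes to -0.8 kcal/mol.

In the 383 reactions counted for this class the median correction is -3.0 kcal/mol, four in five from -3.6 kcal/mol to -2.4 kcal/mol; here it lies inside that range.

Taking 3.0 kcal/mol off the electronic barrier of each of these reactions gave the one in free energy to within 0.6 kcal/mol in at least four cases in five: the margin to keep.

55.6 kcal/mol less 3.0 kcal/mol leaves 52.6 kcal/mol; computed: 52.7 kcal/mol; the gap, 0.1 kcal/mol, lies inside the margin.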